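Look at the two molecules as drawn. In `O=[C:9]=[CH:6]Br` the central carbon, C9, carries a doubly bonded oxygen and is doubly bonded to C6, and C6 carries a bromine and a hydrogen. In `[O:1]=[CH:3]c1cccs1` the aldehyde carbon, C3, carries the thiophene ring, a hydrogen and O1. Now turn to the product, `O=[C:9]1[O:1][C@H:3](c2cccs2)[C@@H:6]1Br`. What has changed? Two bonds form, C6-C3 and C9-O1, and they close a four-membered ring of C9, C6, C3 and O1. C6-C9 drops to a single bond, and C3-O1 drops to a single bond. The outer oxygen stays on C9, and the bromine stays on C6.

How high is the barrier of this step? And when you quote "the barrier", which kind of energy do you mean, and where does your count start? Begin with the convention. What follows is electronic energy at ωB97M-V/def2-TZVP on geometries from B3LYP-D3(BJ)/def2-SVP in the gas phase wherever nothing else is named, with each barrier counted from the separated molecules. On that footing, the step has a 20.6 kcal/mol barrier in electronic energy above the separated molecules at ωB97M-V/def2-TZVP//B3LYP-D3(BJ)/def2-SVP in the gas phase.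

What happens when you add the zero-point energy? You arrive at a 21.9 kcal/mol barrier in electronic energy with zero-point energy above the separated molecules at ωB97M-V/def2-TZVP//B3LYP-D3(BJ)/def2-SVP in the gas phase. Take enthalpy next, and the calculation has a 21.3 kcal/mol barrier in enthalpy above the separated molecules at ωB97M-V/def2-TZVP//B3LYP-D3(BJ)/def2-SVP in the gas phase. Go on to free energy, and you find a 34.6 kcal/mol barrier in free energy (harmonic, 1 atm) above the separated molecules at ωB97M-V/def2-TZVP//B3LYP-D3(BJ)/def2-SVP in the gas phase.

In the treatment after Grimme, each vibration's entropy lies between that of a harmonic oscillator and that of a free rotor, the softer the vibration the closer to the rotor, while zero-point energy and enthalpy stay harmonic. With this treatment the step has a 35.5 kcal/mol barrier in free energy (low modes after Grimme, 1 atm) above the separated molecules at ωB97M-V/def2-TZVP//B3LYP-D3(BJ)/def2-SVP in the gas phase.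

What about the standard state? Keep the treatment after Grimme, and you have a 33.6 kcal/mol barrier in free energy (low modes after Grimme, 1 M) above the separated molecules at ωB97M-V/def2-TZVP//B3LYP-D3(BJ)/def2-SVP in the gas phase. With harmonic modes the same change gives a 32.7 kcal/mol barrier in free energy (harmonic, 1 M) above the separated molecules at ωB97M-V/def2-TZVP//B3LYP-D3(BJ)/def2-SVP in the gas phase.

One question is still open: where do you start counting? Move the zero and you find a 24.7 kcal/mol barrier in electronic energy above the complex of the two partners at ωB97M-V/def2-TZVP//B3LYP-D3(BJ)/def2-SVP in the gas phase. In free energy, the same move gives a 27.6 kcal/mol barrier in free energy (low modes after Grimme, 1 atm) above the complex of the two partners at ωB97M-V/def2-TZVP//B3LYP-D3(BJ)/def2-SVP in the gas phase. How far apart do the two zeros lie? Counted from the complex of the two partners the barrier in electronic energy at B3LYP-D3(BJ)/def2-SVP in the gas phase is 6.6 kcal/mol higher than counted from the separated molecules. Keep basis-set superposition in mind: with a double-zeta basis, partners that sit close use each other's basis functions, so the complex and the saddle point both come out a few kcal/mol too low relative to the separated molecules.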